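I start with what the two paths share. Both begin from the same pair of molecules, `C[C:1]#[N+:9][N-:6]c1ccccc1` and `N#CC[CH:8]=[CH2:3]`. In the one with the phenyl ring, C1 carries a methyl group and is triply bonded to N9. N9 is bonded to N6, and N6 carries the phenyl ring. The formal charges are plus on N9 and minus on N6. In the other molecule, C3 and C8 are joined by the double bond. C3 is a methylene end, and C8 carries the cyanomethyl group.

Now I read what must change. C1 and N6 are the two ends that take up the alkene carbons. Each of them gets one. Two bonds form on either path. C3-C8 drops to a single bond. C1-N9 is drawn triple in the starting molecule and double in the products. Each product holds a five-membered ring.

The fork lies in which alkene carbon goes to which end. I write out one way: `C[C:1]#[N+:9][N-:6]c1ccccc1.N#CC[CH:8]=[CH2:3]>>C[C:1]1=[N:9][N:6](c2ccccc2)[C@@H:8](CC#N)[CH2:3]1`. Here C1-C3 forms and N6-C8 forms. The product is `CC1=NN(c2ccccc2)[C@@H](CC#N)C1`, with the cyanomethyl group on the ring carbon bonded to nitrogen. I write out the other way: `C[C:1]#[N+:9][N-:6]c1ccccc1.N#CC[CH:8]=[CH2:3]>>C[C:1]1=[N:9][N:6](c2ccccc2)[CH2:3][C@H:8]1CC#N`. Here C1-C8 forms and N6-C3 forms. The product is `C[C:1]1=[N:9][N:6](c2ccccc2)[CH2:3][C@H:8]1CC#N`, with the cyanomethyl group on the ring carbon bonded to C1. The methyl and phenyl groups stay where they were in both.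

So I have four questions. How far has each new bond come at its transition state? How high is each barrier? What separates the two transition states? How much energy comes out at the end of each path?

I settle the measure for the bonds. For the progress of each bond, by bond order is meant the Wiberg bond order in the IAO basis, at B3LYP-D3(BJ)/def2-SVP.

I take the path with the substituted carbon at nitrogen. C1-C3 stands at 27% of its change in bond order at the transition state of the substituted carbon at nitrogen path. N6-C8 stands at 18% of its change in bond order. On average the two forming bonds stand at 22% of their change in bond order. How even is the pair of bonds? This path shows a synchronicity of 0.81 at the transition state of the substituted carbon at nitrogen path.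

Now I turn to the path with the substituted carbon at carbon. C1-C8 stands at 25% of its change in bond order at the transition state of the substituted carbon at carbon path. N6-C3 stands at 22% of its change in bond order. On average the two forming bonds stand at 23% of their change in bond order. I ask the same question about the pair of bonds here. This path shows a synchronicity of 0.93 at the transition state of the substituted carbon at carbon path.

Next come the energies. What follows is electronic energy at ωB97M-V/def2-TZVP on geometries from B3LYP-D3(BJ)/def2-SVP in the gas phase, with each barrier counted from the separated molecules, wherever nothing else is named. Both paths leave from the same pair of molecules, and I put their transition states on one scale. Going from the substituted carbon at carbon path to the substituted carbon at nitrogen path lowers the barrier in electronic energy above the separated molecules at ωB97M-V/def2-TZVP//B3LYP-D3(BJ)/def2-SVP in the gas phase by 3.7 kcal/mol, from 5.5 kcal/mol to 1.8 kcal/mol. That gives me the verdict for the fork. The substituted carbon at nitrogen path is favoured over the substituted carbon at carbon path, of the paths computed.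

What sets the two transition states apart? I begin with the overall progress of the forming bonds. The mean share of their change in bond order that the two forming bonds have made at the transition state of the substituted carbon at carbon path, 23%, and that at the transition state of the substituted carbon at nitrogen path, 22%, are about the same. Next I look at the balance within each pair of bonds. The synchronicity at the transition state of the substituted carbon at nitrogen path, 0.81, is smaller than that at the transition state of the substituted carbon at carbon path, 0.93. Where do the saddle points stand along their paths? The transition state is early in both paths.

Now I go on to the two ring products. How much energy comes out on each path? The reaction energy in electronic energy between the separate, relaxed molecules of the two sides at ωB97M-V/def2-TZVP//B3LYP-D3(BJ)/def2-SVP in the gas phase on the substituted carbon at nitrogen path, -70.7 kcal/mol, is lower than that on the substituted carbon at carbon path, -68.6 kcal/mol.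

I also want the two barriers as they stand in the geometry optimisation. The barrier in electronic energy above the separated molecules at B3LYP-D3(BJ)/def2-SVP in the gas phase on the substituted carbon at carbon path, 1.4 kcal/mol, is higher than that on the substituted carbon at nitrogen path, -2.2 kcal/mol.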